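In `C[N-:2][N+:7]#[C:5]c1ccc([N+](=O)[O-])cc1.Cl[C:4]#[CH:6]>>C[n:2]1[n:7][c:5](-c2ccc([N+](=O)[O-])cc2)[c:4](Cl)[cH:6]1`, the bonds to be made are C5-C4 and N2-C6. The step drawn here, read from left to right, is a 1,3-dipolar cycloaddition of a nitrile imine to an alkyne.

What does the drawing take apart? No bond comes apart outright. C5-N7 is drawn triple in the nitrile imine and C4-C6 is drawn triple in the alkyne, and on the product side each of them is a bond of the new ring.

What is the left-hand molecule, `C[N-:2][N+:7]#[C:5]c1ccc([N+](=O)[O-])cc1`? Its reacting part is a chain of three atoms, N2, N7 and C5. N2 carries a methyl group and a formal negative charge. N7 carries a formal positive charge and has no substituent. C5 carries a phenyl ring, and that ring has a nitro group at the position opposite C5.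

What does `[CH:6]#[C:4]Cl` bring? It is an alkyne of two carbons with unlike ends: C4 bears chlorine and C6 bears hydrogen.

Which way round do the two molecules join? As drawn, C5 bonds to the chlorine-bearing C4, and N2 bonds to the hydrogen-bearing C6.

What is new in `C[n:2]1[cH:6][c:4](Cl)[c:5](-c2ccc([N+](=O)[O-])cc2)[n:7]1`? It has a five-membered ring of N2, N7, C5, C4 and C6, with three ring atoms from the nitrile imine and two from the alkyne. The formal charges on N2 and N7 are gone. The nitrophenyl group on C5 now stands next to the chlorine on C4, and the methyl group on N2 stands next to the hydrogen on C6.

The geometries come from B3LYP-D3(BJ)/def2-SVP; the barriers, electronic energies in the gas phase, count from the separated molecules. From M06-2X/def2-TZVP to ωB97M-V/def2-TZVP this step's barrier goes from 10.0 kcal/mol to 6.8 kcal/mol: by -3.2 kcal/mol. In its class, 112 steps computed alike, the same change comes to -1.5 kcal/mol in the median and to between -2.1 kcal/mol and -1.1 kcal/mol in eight of ten: this step lies under the lower end of that span. For a next step of this class computed alike, add the class's median to its barrier at M06-2X/def2-TZVP and allow 0.6 kcal/mol either way for the barrier at ωB97M-V/def2-TZVP: it held in eight of ten or more of these steps. This step itself: 10.0 kcal/mol at M06-2X/def2-TZVP against 6.8 kcal/mol at ωB97M-V/def2-TZVP, 3.2 kcal/mol apart; with the median added 8.5 kcal/mol, 1.7 kcal/mol apart: outside the allowance. This step is itself among the 112 steps counted.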